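`C#C[CH-:9][NH+:3]=[CH2:7].C[CH3:2]`

Two bonds have to be made and one has to be given up. C9-H2 forms, C7-C2 forms, and C2-H2 breaks. The whole change is written as `C#C[CH-:9][NH+:3]=[CH2:7].C[CH3:2]>>C#C[CH2:9][NH:3][CH2:7][CH2:2]C`.

What do the drawn structures say about the atoms involved? In `C#C[CH-:9][NH+:3]=[CH2:7]`, C9 carries the formal negative charge and an ethynyl group, N3 carries the formal positive charge, and C7 is the methylene end joined to N3 by a double bond. The other reactant is ethane, `C[CH3:2]`, in which C2 holds H2. In the product `C#C[CH2:9][NH:3][CH2:7][CH2:2]C`, the former H2 sits on C9, and C2 is attached to C7, so ethane has been split across the two carbon ends of the three-atom unit C9, N3, C7. The bond C7-N3 drops to a single bond.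

Three things are open. Where do the atoms stand at the start of the stretch in which the bonds change, and what is the energy there? Where on that stretch does the transition state lie? And how high is the barrier?

Two conventions are needed to read what comes next. For the energies, the level is B3LYP-D3(BJ)/def2-SVP in the gas phase and the energies are given in electronic energy, unless something else is named; a barrier is counted from the complex of the two partners. For the bonds, the charges are IAO charges and the bond orders are of Wiberg's kind, in the IAO basis.

The place to look at near the reactant end is the hydrogen H2, which is still part of ethane, and the gap between the two carbon atoms C7 and C2. In the calculation, 2% into the stretch of the path in which the bonds change, the electronic energy at B3LYP-D3(BJ)/def2-SVP in the gas phase stands at 19.3 kcal/mol above the complex of the two partners; C9-H2 is 1.91 Å long (bond order 0.06), C7-C2 is 2.65 Å long (0.04), C2-H2 is 1.10 Å long (0.90).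

Does the path pass through anything that rests on the way? The computed answer is that the path runs in one stage.

Where is the top of that path? Following the energy along it, the transition state comes at 42% of the stretch of the path in which the bonds change. As for its character, judged by how far the bond changes have come, the transition state is central.

How does each of the three bonds move through the stretch? Each has its own mark. For the bond that takes up the hydrogen, C9-H2 reaches half of its change at 41% of the stretch of the path in which the bonds change. For the bond that gives it up, C2-H2 reaches half of its change at 40% of that stretch. For the link between the two carbon atoms, C7-C2 reaches half of its change at 47% of that stretch.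

The next thing to look at is the middle of the stretch, on the product side of the top. The questions there are which carbon atom holds H2, and how much distance remains between C7 and C2. The computed path shows that 50% into the stretch of the path in which the bonds change, the electronic energy at B3LYP-D3(BJ)/def2-SVP in the gas phase stands at 41.2 kcal/mol above the complex of the two partners; C9-H2 is 1.19 Å long (bond order 0.71), C7-C2 is 2.38 Å long (0.57), C2-H2 is 1.68 Å long (0.21).

What remains is the height of the top itself. The path's own energy surface has a 45.1 kcal/mol barrier in electronic energy above the complex of the two partners at B3LYP-D3(BJ)/def2-SVP in the gas phase. Energies taken on the same geometries with the second method give a 44.7 kcal/mol barrier in electronic energy above the complex of the two partners at ωB97M-V/def2-TZVP//B3LYP-D3(BJ)/def2-SVP in the gas phase.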